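`CN(C)[c:9]1nc[cH:1][n:7][n:6]1.COC(=O)C[C:3]#[CH:8]`

C9-C3 and C1-C8 have to be made, and C9-N6 and N7-C1 have to be broken, in `CN(C)[c:9]1nc[cH:1][n:7][n:6]1.COC(=O)C[C:3]#[CH:8]>>COC(=O)C[c:3]1[c:9](N(C)C)nc[cH:1][cH:8]1.[N:7]#[N:6]`.

As drawn, from left to right, this step is a Diels-Alder reaction of a triazine or pyridazine with an alkyne in which dinitrogen leaves in the same kinetic step. From the saddle point the path followed at this level leads down to the aromatic ring and dinitrogen and passes the bicyclic adduct's geometry without stopping at a minimum.

What is the ring that reacts? `CN(C)[c:9]1nc[cH:1][n:7][n:6]1` is a six-membered ring of three carbon and three nitrogen atoms. Going round from C9 to C1, one way passes N6 and N7, and the other way passes the third nitrogen and the unlabelled carbon.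

What sits at its reacting atoms? C9 carries the dimethylamino group and is bonded to N6. C1 carries a hydrogen and is bonded to N7.

What is the partner? `[CH:8]#[C:3]CC(=O)OC` is an alkyne with C3-C8 as its triple bond. C8 is the end carbon and bears a hydrogen. C3 bears a methylene group, and that methylene carries a methyl ester.

Which alkyne carbon meets which ring atom? C3 meets C9, and C8 meets C1.

What is new in the product? The new bonds C9-C3 and C1-C8 close a six-membered ring with one nitrogen atom, `COC(=O)C[c:3]1[cH:8][cH:1]cn[c:9]1N(C)C`. In it C3 bears the methylene ester arm and is bonded to C9, which bears the dimethylamino group, while C8 and C1 each bear a hydrogen and are bonded to one another. N6 and N7 stand apart from that ring as `[N:7]#[N:6]`, with N6-N7 as its triple bond.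

The class here is one where two molecules meet at the saddle point; the barriers stand above the separated molecules, and B3LYP-D3(BJ)/def2-SVP, gas phase, supplied energies, geometries and harmonic frequencies. Zero-point energy is what a molecule's vibrations keep at absolute zero; a barrier takes in its change from starting point to saddle point. The electronic barrier of this step, 19.5 kcal/mol, becomes 20.9 kcal/mol with zero-point energy: the correction amounts to +1.4 kcal/mol. 296 steps counted for the class: a median correction of +0.8 kcal/mol, four in five between +0.5 kcal/mol and +1.1 kcal/mol; this step's correction lies over that range. A margin of 0.3 kcal/mol around the electronic barrier plus 0.8 kcal/mol took in at least four in five of these steps: keep it for a further step. 19.5 kcal/mol plus 0.8 kcal/mol makes 20.3 kcal/mol; computed: 20.9 kcal/mol; the gap, 0.6 kcal/mol, lies outside the margin.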